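Which groups sit at the reacting atoms in `O=C1CC[N+:5](=[CH2:1])[N-:9]1.c1cncc([C:4]#[CH:7])c1>>O=C1CC[N:5]2[CH2:1][C:4](c3cccnc3)=[CH:7][N:9]12`? C1 is a methylene end, doubly bonded to the ring nitrogen N5, which carries the positive charge. N9, the ring nitrogen with the negative charge, is bonded to N5 and to the carbonyl carbon. C7 is the terminal alkyne carbon and carries one hydrogen; C4, at the other end of the triple bond, carries the pyridine ring.

As drawn, from left to right, this step is a 1,3-dipolar cycloaddition of an azomethine imine to an alkyne.

What are the two molecules on the left? `C=[N+]1CCC(=O)[N-]1` is a five-membered ring of two adjacent nitrogens, two methylene carbons and one carbonyl carbon, with a further methylene group outside the ring on one nitrogen. `C#Cc1cccnc1` is a pyridine with an ethynyl group on the ring carbon two bonds from the ring nitrogen.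

Which bonds are new, and which are gone? C1-C4 forms, and N9-C7 forms. C1-N5 drops to a single bond. C4-C7, a triple bond on the left, is a double bond on the right. The formal charges on N5 and N9 are absent from the product as drawn.

What stands on the right? `O=C1CC[N:5]2[CH2:1][C:4](c3cccnc3)=[CH:7][N:9]12` is a single molecule of two five-membered rings that share the nitrogen-nitrogen bond. The new ring runs through N5, C1, C4, C7 and N9. C1 is now a ring methylene between N5 and C4. C4 bears the pyridine ring and C7 bears one hydrogen, and C7 is bonded to N9.

Both levels are run on one set of geometries, from B3LYP-D3(BJ)/def2-SVP; the energies are electronic, in the gas phase; a reaction energy is the difference between the separate, relaxed molecules of the two sides.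

At B3LYP-D3(BJ)/def2-SVP this step's reaction energy is -62.4 kcal/mol; at B3LYP-D3(BJ)/def2-TZVP it is -52.9 kcal/mol: a shift of +9.5 kcal/mol.

Among the 448 steps counted for this class, shifts run from +8.2 kcal/mol to +10.2 kcal/mol in eight cases of ten, with a median of +9.2 kcal/mol; this step, one of those counted, lies inside that span.

As to a further step of the class, its reaction energy at B3LYP-D3(BJ)/def2-SVP plus 9.2 kcal/mol stands for the one at B3LYP-D3(BJ)/def2-TZVP, give or take 1.0 kcal/mol, as far as that span reaches from the median; the margin is on the shift between the two levels alone, not on how accurate either level is.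

For this step the rule yields -62.4 kcal/mol plus 9.2 kcal/mol, that is -53.2 kcal/mol; at B3LYP-D3(BJ)/def2-TZVP the calculation gives -52.9 kcal/mol, 0.3 kcal/mol away, inside the margin; if the 9.2 kcal/mol is left out, the gap comes to 9.5 kcal/mol.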